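Four partners with a carbon-sulfur double bond, `COC[CH:9]=[S:3]`, `C[CH:9]=[S:3]`, `[CH2:9]=[S:3]` and `[S:3]=[CH:9]c1ncco1`, each meet the same nitrile oxide, `C[C:1]#[N+:6][O-:2]`. On the nitrile oxide, a methyl group sits on C1, and C1 is joined to N6, which is joined to O2. As drawn, N6 carries a formal positive charge and O2 a formal negative one. On the partner, the sulfur S3 is joined only to C9, and C9 carries whatever group that partner brings.

The methoxymethyl member, drawn with its labels, runs `C[C:1]#[N+:6][O-:2].COC[CH:9]=[S:3]>>COC[C@H:9]1[O:2][N:6]=[C:1](C)[S:3]1`. The other three run the same way with the same labels. C1-S3 forms and O2-C9 forms, and these two new bonds close a ring of five atoms: C1, N6, O2, C9 and S3. S3-C9 drops to a single bond. C1-N6 is drawn triple in the nitrile oxide and double in the product, and the formal charges on N6 and O2 are gone from the drawing. The methyl group on C1 comes along unchanged in every case.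

The one place that varies is C9, which is itself a reacting atom, so each group sits right at the spot where a new bond closes. In the hydrogen member, C9 bears two hydrogens and nothing else. In the other three, C9 bears one hydrogen and one group joined through carbon, and the product as drawn has a stereocentre at C9. The methyl and methoxymethyl members form one pair: each puts a saturated carbon on C9, and the methoxymethyl group adds an oxygen one carbon away from C9. The oxazol-2-yl member stands alone as drawn: C9 is joined to a carbon of a five-membered ring, and that ring carbon has the ring oxygen and the ring nitrogen as its neighbours.

That leaves three sorts of partner and several open questions. Does a plain hydrogen on C9 give a different climb from a carbon group? Do the two saturated groups behave alike? Where does the ring land? Unless something else is named, an energy here is an electronic energy at ωB97M-V/def2-TZVP on geometries from B3LYP-D3(BJ)/def2-SVP in the gas phase, and a barrier is counted from the separated molecules.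

How high is the climb for each partner? In rising order of the barrier in electronic energy above the separated molecules at ωB97M-V/def2-TZVP//B3LYP-D3(BJ)/def2-SVP in the gas phase: the hydrogen member, 0.9 kcal/mol; the methoxymethyl member, 2.0 kcal/mol, and the methyl member, 2.6 kcal/mol, and the oxazol-2-yl member, 2.7 kcal/mol, about the same. The spread across the series comes to a range of 1.8 kcal/mol between the lowest and the highest value of the barrier in electronic energy above the separated molecules at ωB97M-V/def2-TZVP//B3LYP-D3(BJ)/def2-SVP in the gas phase in the series. Beside it stands a range of 1.4 kcal/mol between the lowest and the highest value of the barrier in electronic energy above the separated molecules at B3LYP-D3(BJ)/def2-SVP in the gas phase in the series. Behind that second span lie a barrier of -2.1 kcal/mol in electronic energy above the separated molecules at B3LYP-D3(BJ)/def2-SVP in the gas phase for the hydrogen member and a barrier of -1.4 kcal/mol in electronic energy above the separated molecules at B3LYP-D3(BJ)/def2-SVP in the gas phase for the methoxymethyl member. With them go a barrier of -0.8 kcal/mol in electronic energy above the separated molecules at B3LYP-D3(BJ)/def2-SVP in the gas phase for the oxazol-2-yl member and a barrier of -0.7 kcal/mol in electronic energy above the separated molecules at B3LYP-D3(BJ)/def2-SVP in the gas phase for the methyl member.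

Now the whole reaction, from the separate molecules to the finished ring. Where does each product land? In rising order of the reaction energy in electronic energy between the separate, relaxed molecules of the two sides at ωB97M-V/def2-TZVP//B3LYP-D3(BJ)/def2-SVP in the gas phase: the hydrogen member, -50.2 kcal/mol, and the methoxymethyl member, -50.0 kcal/mol, about the same; the methyl member, -48.8 kcal/mol; the oxazol-2-yl member, -45.0 kcal/mol.

Next comes the geometry at the top of the climb, where the two new bonds are still long contacts. Take C1-S3. In rising order of the length of C1-S3 at the transition state: the oxazol-2-yl member, 2.37 Å; the methoxymethyl member, 2.48 Å, and the methyl member, 2.48 Å, and the hydrogen member, 2.49 Å, about the same. The optimised structures have O2-C9 measuring 2.26 Å at the transition state of the hydrogen member and O2-C9 measuring 2.27 Å at the transition state of the methyl member. The remaining two partners have O2-C9 measuring 2.30 Å at the transition state of the methoxymethyl member and O2-C9 measuring 2.40 Å at the transition state of the oxazol-2-yl member.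

Distances are one thing, and the state of the bonds is another. For that second view, the bond orders are of Wiberg's kind, in the IAO basis, at B3LYP-D3(BJ)/def2-SVP. The transition state is early in all four members. How far have the new bonds come in each case? The two forming bonds have made 23% of their change in bond order on average at the transition state of the hydrogen member, and the two forming bonds have made 23% of their change in bond order on average at the transition state of the methoxymethyl member. For the other pair, the two forming bonds have made 25% of their change in bond order on average at the transition state of the methyl member, and the two forming bonds have made 25% of their change in bond order on average at the transition state of the oxazol-2-yl member.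

How evenly do the two new bonds share that change? In rising order of the synchronicity at the transition state: the oxazol-2-yl member, 0.81; the hydrogen member, 0.99, and the methoxymethyl member, 0.99, and the methyl member, 0.99, about the same. Take the pair of new bonds in the hydrogen member. At the transition state of the hydrogen member, O2-C9 and C1-S3 are about equally far along. The two partners with a saturated carbon on C9 come next. O2-C9 and C1-S3 are about equally far along at the transition state of the methyl member, and C1-S3 and O2-C9 are about equally far along at the transition state of the methoxymethyl member.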